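Look first at what hangs on the two partners: one ketene has an isopropyl group on its end carbon, the other a trifluoromethyl group on its end carbon, and the whole change is drawn as `CC(C)C=[C:3]=[O:9].O=[C:2]=[CH:6]C(F)(F)F>>CC(C)/C=[C:3]1/[O:9][C:2](=O)[C@@H:6]1C(F)(F)F`. As drawn, from left to right, this step is a [2+2] cycloaddition of two ketenes to a 4-alkylidene beta-lactone (the diketene type).

On the left stand two separate molecules. The isopropyl ketene is `CC(C)C=[C:3]=[O:9]`, with C3 as its central carbon and O9 as its oxygen. The trifluoromethyl ketene is `O=[C:2]=[CH:6]C(F)(F)F`, with C2 as its central carbon and C6 as its end carbon, the one bearing the trifluoromethyl group and a hydrogen. On the right stands one molecule, `CC(C)/C=[C:3]1/[O:9][C:2](=O)[C@@H:6]1C(F)(F)F`, and it contains a four-membered ring. Two bonds form. C6-C3 is a new carbon-carbon bond, from the end carbon of the trifluoromethyl ketene to the central carbon of the isopropyl ketene. C2-O9 is a new carbon-oxygen bond, and it brings the oxygen of the isopropyl ketene into the ring. C6-C2 drops to a single bond, and C3-O9 drops to a single bond. In the product C2 is the carbonyl carbon of the lactone. The alkylidene group stands on C3 and ends in the isopropyl group. C6 is a stereocentre in the product, drawn as one of its two mirror forms.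

Geometries, harmonic frequencies and energies are all computed at B3LYP-D3(BJ)/def2-SVP in the gas phase; each reaction energy is the difference between the separate, relaxed molecules of the two sides: what the product side has, less what the reactant side has; in this class two molecules become one; free energies are for ideal gases at 298.15 K, each species at 1 atm. For this step the calculation gives a reaction energy of -30.2 kcal/mol in electronic energy and of -12.2 kcal/mol in free energy: its correction is +18.0 kcal/mol. By itself the entropy term is +14.7 kcal/mol: of two molecules' translation and rotation only one molecule's is left in the product; the rest of the correction, +3.3 kcal/mol, is zero-point energy and thermal enthalpy. Leaving the class aside and counting all 22,021 computed steps in which two molecules become one, none larger than 28 non-hydrogen atoms, the corrections centre on a median of +18.1 kcal/mol, with four in five between +16.1 kcal/mol and +19.7 kcal/mol; without a class to go by, the estimate is the electronic reaction energy plus 18.1 kcal/mol, give or take 2.0 kcal/mol. That count is mostly of cycloadditions, though, and a whole class of any kind can lie outside its margin, often at about 15 kcal/mol. Among 134 counted steps of this class the median correction is +17.4 kcal/mol; +16.9 kcal/mol to +18.1 kcal/mol holds four in five; this step's own correction lies inside that range. To estimate the reaction energy in free energy of a further step of this class, add 17.4 kcal/mol to its electronic reaction energy and allow 0.7 kcal/mol (how far that range reaches from its median); what the margin covers is the correction's spread, not the error of a reaction energy. For this step the count of molecules alone leads to -12.1 kcal/mol, the calculation to -12.2 kcal/mol: a gap of 0.1 kcal/mol, inside the count's margin of 2.0 kcal/mol. With the class's median instead, -30.2 kcal/mol plus 17.4 kcal/mol makes -12.8 kcal/mol, 0.6 kcal/mol away from the computed -12.2 kcal/mol, inside the class's margin of 0.7 kcal/mol; of the two the rule by the count of molecules lands nearer.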